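The question is how high the barrier of the step `c1(ccccc1)C[C@]1([NH2+:4][C@:8](Oc2ccccc2)([O-:3])OC(C)(C)C)CCCc2nc(ccc12)O.[c:11]1([nH:6]cccc1)=[O:9]>>c1ccc(cc1)O[C@@:8](OC(C)(C)C)([NH:4][C@@]1(c2ccc(O)nc2CCC1)Cc1ccccc1)[OH:3].[OH:9][c:11]1cccc[n:6]1` stands and how far N4-H4 and N6-H6 have stretched at the saddle point.

The forecaster pictured the pyridone as a shuttle working at both of its ends. It reasoned that removing the charges of a zwitterion in the gas phase should be strongly downhill. It judged the alkoxide oxygen O3 to be an extremely strong base in the gas phase. The forecaster reasoned that the phenoxy and tert-butoxy oxygens should temper that basicity only slightly. It thought the proton on N4 unusually acidic because N4 sits on a carbon bearing three electronegative oxygens. It argued that little intrinsic resistance should remain, and that the main cost should be the slight reorganisation that brings both protons into line. It judged that neutralisation should easily repay the loss of pyridone stabilisation. It assumed that the reorganisation cost should set the barrier. The forecaster reasoned that O3 should pull on H6 first because that is the strongest driving force, so N6-H6 should be clearly stretched. It thought that O9 should become basic enough to pull on H4 only as the pyridone ring takes up negative charge, and that N4-H4 should be only modestly lengthened at the energy maximum.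

Now the structures as drawn. In the substrate, C8 carries the tert-butoxy group, the phenoxy group, O3 and N4, with a positive charge on N4 and a negative charge on O3. The pyridone holds H6 on N6 and has a double bond between C11 and O9. In the products, the former H6 sits on O3, the former H4 sits on O9, and N4 is neutral. Two bonds form, O3-H6 and H4-O9, and two break, N4-H4 and N6-H6.

As drawn, the step is a proton relay via 2-pyridone which converts a zwitterionic tetrahedral adduct into the neutral one. The source of both energies and geometries is OrbMol v2, a neural network potential. Values are gas-phase electronic energy, measured from the reactant-side minimum; in that minimum the molecules lie together as a single complex.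

This step has a barrier that comes to 6.2 kcal/mol. The blind forecast of 3.0 kcal/mol for the barrier proved 3.2 kcal/mol too low. Next comes a reaction energy of -1.3 kcal/mol between the two end minima, with the products together as one complex. At this level, and between these minima, the step is less downhill than the forecaster expected. Only one starting conformer and arrangement of the partners was followed.

For the two bonds that form, the computed saddle point shows O3-H6 at 1.12 Å at the saddle and H4-O9 measuring 1.44 Å at the saddle point. The products have O3-H6 of length 0.99 Å at the product end and H4-O9 measuring 0.99 Å at the path's end. Wiberg bond orders are those of GFN2-xTB. The transition state carries O3-H6 with a bond order of 0.54 at the saddle point and H4-O9 with a bond order of 0.23. For the two bonds that break, the same picture carries N4-H4 with a bond order of 0.66 and N6-H6 with a bond order of 0.32. Of the carbon-oxygen bonds, it shows C8-O3 with a bond order of 1.11 and O9-C11 with a bond order of 1.37.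

The remaining question is the stretch of the breaking bonds. The reactant has N4-H4 at 1.04 Å at the path's start. The saddle point has N4-H4 measuring 1.12 Å at the transition state. The forecast of 1.12 Å for N4-H4 came out right to the printed digit. The other breaking bond lies in the pyridone, and the reactant shows an N6-H6 separation of 1.04 Å at the reactant end of the path. The computed saddle point shows N6-H6 measuring 1.39 Å at the transition state. The guess of 1.30 Å for N6-H6 was 0.09 Å too short. The potential stands in for ωB97M-V in def2-TZVPD. A correction fitted to DFT on related steps lowered the energy of the saddle point by three tenths of a kcal/mol. Zero-point energy is left out of the electronic energies, while a hydrogen moves in this step.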